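Question: how high is the barrier of the step below at three levels of theory, and how far do these barriers lie from the value at the level of the optimisation?

The reaction as drawn is `COC(=O)[C:2]#[N+:9][N-:5]C.C1COC(C[C:8]#[CH:6])O1>>COC(=O)[c:2]1[n:9][n:5](C)[cH:6][c:8]1CC1OCCO1`. On the left stands `C[N-:5][N+:9]#[C:2]C(=O)OC`. Its C2 carries the methyl ester group and is joined by a triple bond to N9, which bears the positive charge. N5 bears the negative charge and carries a methyl group. Beside it stands `[CH:6]#[C:8]CC1OCCO1`. Its C6 is the terminal carbon of the alkyne and still has its hydrogen, while C8 carries a methylene group, and that methylene group leads to a ring of five atoms with two oxygen atoms in it. This ring stays as it is on the right-hand side. Two new bonds must form: C2-C8 joins the ester-bearing carbon to the substituted end of the alkyne, and N5-C6 joins the methyl-bearing nitrogen to the terminal end. As drawn, from left to right, this step is a 1,3-dipolar cycloaddition of a nitrile imine to an alkyne.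

At the saddle point, the reacting atoms form a ring of five atoms. This saddle point and the minima on both sides were optimised at B3LYP-D3(BJ)/def2-SVP in gas phase, and every other level is a single point on these geometries. How high is the barrier at the level of the optimisation? What do the other levels give for this saddle point? And how far does each of them lie from the starting value?

For the starting value, here the level is B3LYP-D3(BJ)/def2-SVP in the gas phase, energies are told in electronic energy and a barrier is measured from the separated molecules, save where something else is named. The step has a barrier of 2.6 kcal/mol in electronic energy above the separated molecules at B3LYP-D3(BJ)/def2-SVP in the gas phase. A change of basis set in the next single point yields a barrier of 7.4 kcal/mol in electronic energy above the separated molecules at B3LYP-D3(BJ)/def2-TZVP//B3LYP-D3(BJ)/def2-SVP in the gas phase. A change of functional on that basis set yields a barrier of 8.2 kcal/mol in electronic energy above the separated molecules at ωB97M-V/def2-TZVP//B3LYP-D3(BJ)/def2-SVP in the gas phase.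

Now the reaction energies, for the whole step from the two reactants to the product. The calculation assigns the step a -116.5 kcal/mol reaction energy in electronic energy between the separate, relaxed molecules of the two sides at B3LYP-D3(BJ)/def2-SVP in the gas phase. The next single point yields a -105.5 kcal/mol reaction energy in electronic energy between the separate, relaxed molecules of the two sides at B3LYP-D3(BJ)/def2-TZVP//B3LYP-D3(BJ)/def2-SVP in the gas phase. The remaining single point yields a -117.2 kcal/mol reaction energy in electronic energy between the separate, relaxed molecules of the two sides at ωB97M-V/def2-TZVP//B3LYP-D3(BJ)/def2-SVP in the gas phase.

Back to the barrier, and to the shifts, taken in the same order of levels. With B3LYP-D3(BJ)/def2-SVP as the reference, B3LYP-D3(BJ)/def2-TZVP//B3LYP-D3(BJ)/def2-SVP gives a barrier, counted from the separated molecules, that is 4.8 kcal/mol higher, in electronic energy in the gas phase. For the remaining level, with B3LYP-D3(BJ)/def2-SVP as the reference, ωB97M-V/def2-TZVP//B3LYP-D3(BJ)/def2-SVP gives a barrier, counted from the separated molecules, that is 5.6 kcal/mol higher, in electronic energy in the gas phase.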